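`Cl/[CH:6]=[CH:4]/[CH:5]=[CH2:7].O=C1C=CC(=O)[CH:3]=[C:1]1F`

The bonds change within a ring of six atoms: C7, C5, C4 and C6 of the diene `Cl/[CH:6]=[CH:4]/[CH:5]=[CH2:7]`, and C1 and C3 of the fluorinated quinone `O=C1C=CC(=O)[CH:3]=[C:1]1F`. C6 carries the chlorine and C1 carries the fluorine, while C7 is a methylene end and C3 bears one hydrogen. Two new bonds appear in the product `O=C1C=CC(=O)[C@@H:3]2[CH2:7][CH:5]=[CH:4][C@H:6](Cl)[C@:1]12F`. C7-C3 forms, and C6-C1 forms, so the two halogen-bearing carbons become neighbours in a new six-membered carbocycle fused to the quinone ring. C7-C5 drops to a single bond. C4-C6 drops to a single bond. C3-C1 drops to a single bond. C5-C4 rises to a double bond. The located saddle point has the endo shape.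

How high is the barrier of this step? Is that one number or several? A saddle point has one geometry, yet the height assigned to it depends on the conventions under which it is quoted, and these have to be fixed beforehand. The convention adopted is this: what follows is electronic energy at ωB97M-V/def2-TZVP on geometries from B3LYP-D3(BJ)/def2-SVP in the gas phase wherever nothing else is named, with each barrier counted from the separated molecules. Under that convention the cycloaddition has a barrier in electronic energy above the separated molecules at ωB97M-V/def2-TZVP//B3LYP-D3(BJ)/def2-SVP in the gas phase that comes to 16.0 kcal/mol.

What do other levels give for the same geometries? In the calculation, with the saddle point and the minima on both sides kept as optimised at B3LYP-D3(BJ)/def2-SVP, the barrier in electronic energy above the separated molecules in the gas phase comes to 8.4 kcal/mol at B3LYP-D3(BJ)/def2-SVP, 8.7 kcal/mol at B3LYP-D3(BJ)/6-31G(d), 15.1 kcal/mol at M06-2X/def2-TZVP, 9.7 kcal/mol at PBE0-D3(BJ)/def2-TZVP and 16.0 kcal/mol at ωB97M-V/def2-TZVP. Each value can be set against that of the level which produced the geometries. For the other small basis, in electronic energy in the gas phase, the change from B3LYP-D3(BJ)/def2-SVP to B3LYP-D3(BJ)/6-31G(d)//B3LYP-D3(BJ)/def2-SVP moves the barrier, counted from the separated molecules, by 0.4 kcal/mol, which counts as about the same. For the second hybrid functional, in electronic energy in the gas phase, the change from B3LYP-D3(BJ)/def2-SVP to PBE0-D3(BJ)/def2-TZVP//B3LYP-D3(BJ)/def2-SVP raises the barrier, counted from the separated molecules, by 1.3 kcal/mol. For the third, in electronic energy in the gas phase, the change from B3LYP-D3(BJ)/def2-SVP to M06-2X/def2-TZVP//B3LYP-D3(BJ)/def2-SVP raises the barrier, counted from the separated molecules, by 6.7 kcal/mol.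

What does a surrounding continuum do to the height? Two models of two solvents are available at the level of the geometries. Going from the gas phase to a conductor-like polarizable continuum model of toluene at B3LYP-D3(BJ)/def2-SVP, in electronic energy, moves the barrier, counted from the separated molecules, by 0.8 kcal/mol, which counts as about the same. Going from the gas phase to the SMD (solvation model based on density) continuum model of toluene at B3LYP-D3(BJ)/def2-SVP, in electronic energy, moves the barrier, counted from the separated molecules, by 0.1 kcal/mol, which counts as about the same. Acetonitrile comes next: going from the gas phase to a conductor-like polarizable continuum model of acetonitrile at B3LYP-D3(BJ)/def2-SVP, in electronic energy, lowers the barrier, counted from the separated molecules, by 1.7 kcal/mol. Finally, going from the gas phase to the SMD (solvation model based on density) continuum model of acetonitrile at B3LYP-D3(BJ)/def2-SVP, in electronic energy, lowers the barrier, counted from the separated molecules, by 1.3 kcal/mol.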